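`C[C:4]1=[C:8](C2CCC2)[CH2:6]O[CH2:7]1>>C[c:4]1[c:8](C2CCC2)[cH:6]o[cH:7]1.[H][H]`

`C[C:4]1=[C:8](Oc2ccccc2)[CH2:6]O[CH2:7]1>>C[c:4]1[c:8](Oc2ccccc2)[cH:6]o[cH:7]1.[H][H]`

The two reactions shown share their class: either one, taken from left to right as drawn, is a loss of dihydrogen from a five-membered ring (a 1,4-elimination across the ring).

Both reactions share one ring: five members, namely C4, C8, C6, C7 and an oxygen atom to which C6 and C7 are each bonded. On the left-hand side of the cyclobutyl member and of the phenoxy member stands one molecule, with a double bond between C8 and C4, and with two hydrogens on each of C6 and C7, among them H6 on C6 and H7 on C7. On the right-hand side of each stand two molecules: a substituted furan and dihydrogen. The right-hand side has the new H6-H7 bond, and the bonds H6-C6 and C7-H7 are gone. Within the ring as drawn, C6-C8 and C4-C7 rise to double bonds, and C8-C4 drops to a single bond.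

The one group that is changed is the substituent on C8: a cyclobutyl group, attached through a carbon of its four-membered ring, in the cyclobutyl member, and a phenoxy group, attached through its oxygen atom, in the phenoxy member. It stands on C8 on both sides of each reaction. C8 is itself an atom whose ring bonds change. It is bonded to C6, the carbon that bears H6 on the left-hand side, and is separated from C7 by C4.

Both reaction energies are defined alike: the difference between the separate, relaxed molecules of the two sides, with the left-hand side subtracted; lower means further towards the negative; at 1.0 kcal/mol or less apart, two reaction energies are too close to call; the same structures, those optimised at B3LYP-D3(BJ)/def2-SVP, are used at both levels; neither the kind of energy nor the medium changes: each number is an electronic reaction energy in the gas phase.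

At B3LYP-D3(BJ)/def2-SVP, 14.0 kcal/mol is computed as the reaction energy of the cyclobutyl member, 15.5 kcal/mol as that of the phenoxy member; the cyclobutyl member's reaction energy is the lower of the two, by 1.5 kcal/mol.

The reaction energies at ωB97M-V/def2-TZVP are 15.3 kcal/mol (the cyclobutyl member) and 17.0 kcal/mol (the phenoxy member); the two differ by 1.7 kcal/mol, with the cyclobutyl member the lower.

The difference, the phenoxy member's reaction energy less the cyclobutyl member's, is what a formal exchange would cost or give: the phenoxy member's reaction forwards together with the cyclobutyl member's backwards.

Putting ωB97M-V/def2-TZVP in place of B3LYP-D3(BJ)/def2-SVP shifts the cyclobutyl member's reaction energy by +1.3 kcal/mol and the phenoxy member's by +1.5 kcal/mol; the difference between the two changes by 0.2 kcal/mol, from +1.5 kcal/mol to +1.7 kcal/mol.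

Within the class (213 counted pairs from 178 reactions), signs aside, the median is 1.5 kcal/mol for a reaction energy's shift and 0.1 kcal/mol for a difference's change, and 0.3 kcal/mol bounds the change in eight pairs out of ten; of 88 pairs with a lower member at B3LYP-D3(BJ)/def2-SVP, that member is still the lower at ωB97M-V/def2-TZVP in 83, the other one in none, and the call is too close in 5; this pair was itself counted.

Looking ahead to the next pair of this class, the difference at B3LYP-D3(BJ)/def2-SVP serves as the estimate at ωB97M-V/def2-TZVP, to within 0.3 kcal/mol eight times out of ten; of the 88 ranked pairs the ranking survives in 83; one reaction energy alone shifts by 1.5 kcal/mol in the median, at least double the 0.1 kcal/mol of a difference; the accuracy of either level is not what these counts test.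

The rule, applied to this pair, misses by 0.2 kcal/mol, within the 0.3 kcal/mol allowed; and the cyclobutyl member keeps the lower reaction energy from B3LYP-D3(BJ)/def2-SVP to ωB97M-V/def2-TZVP.

How often such an estimate holds was counted on some computed cases of the class; for further cases it may hold less often.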